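`C[N+:3](C)([C@@H:6](c1ccoc1)[CH:2]=[CH2:1])[O-:7]`

A: C1-O7 has to form and C6-N3 has to break in `C[N+:3](C)([C@@H:6](c1ccoc1)[CH:2]=[CH2:1])[O-:7]>>C[N:3](C)[O:7][CH2:1]/[CH:2]=[CH:6]\c1ccoc1`.
B: What else differs between the two sides as drawn?
A: C2-C6 rises to a double bond and C1-C2 drops to a single bond. The reactant has a formal plus charge on N3 and a formal minus charge on O7; the product has neither. The furan ring on C6 and the two methyl groups on N3 stay as drawn.
B: What kind of step is that?
A: The step drawn here, read from left to right, is a [2,3]-Meisenheimer rearrangement of an allylic amine oxide.
B: Where do the structures come from?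
A: The saddle point and the minima on both sides were optimised at B3LYP-D3(BJ)/def2-SVP in gas phase. Every other level here is a single point on those geometries.
B: Then two things stay open. How high is the barrier to this shift of bonds, and how far does that number differ from one level to the next?
A: Start with the level of the geometries. Energies are given in electronic energy at B3LYP-D3(BJ)/def2-SVP in the gas phase and a barrier is counted from the reactant at its lowest located minimum, unless something else is named. The reactant faces a 10.5 kcal/mol barrier in electronic energy above the reactant at its lowest located minimum at B3LYP-D3(BJ)/def2-SVP in the gas phase. The full step carries a reaction energy of -17.2 kcal/mol in electronic energy between the reactant and the product, each at its lowest located minimum at B3LYP-D3(BJ)/def2-SVP in the gas phase.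
B: And the same level stripped of its dispersion term?
A: The reactant then meets an 11.3 kcal/mol barrier in electronic energy above the reactant at its lowest located minimum at B3LYP/def2-SVP//B3LYP-D3(BJ)/def2-SVP in the gas phase. The full step comes to a reaction energy of -21.2 kcal/mol in electronic energy between the reactant and the product, each at its lowest located minimum at B3LYP/def2-SVP//B3LYP-D3(BJ)/def2-SVP in the gas phase. At B3LYP-D3(BJ)/def2-SVP, in electronic energy, the D3(BJ) dispersion term moves the barrier, counted from the reactant at its lowest located minimum, by 0.8 kcal/mol: the two values count as about the same.
B: What about another functional on the same basis set?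
A: The reactant now faces a 14.3 kcal/mol barrier in electronic energy above the reactant at its lowest located minimum at PBE0-D3(BJ)/def2-SVP//B3LYP-D3(BJ)/def2-SVP in the gas phase. The full step carries a reaction energy of -16.4 kcal/mol in electronic energy between the reactant and the product, each at its lowest located minimum at PBE0-D3(BJ)/def2-SVP//B3LYP-D3(BJ)/def2-SVP in the gas phase. Going from B3LYP-D3(BJ)/def2-SVP to PBE0-D3(BJ)/def2-SVP//B3LYP-D3(BJ)/def2-SVP, in electronic energy in the gas phase, raises the barrier, counted from the reactant at its lowest located minimum, by 3.8 kcal/mol.
B: And that functional on the larger basis set?
A: The saddle point comes out with a 16.2 kcal/mol barrier in electronic energy above the reactant at its lowest located minimum at PBE0-D3(BJ)/def2-TZVP//B3LYP-D3(BJ)/def2-SVP in the gas phase. The full step comes to a reaction energy of -13.5 kcal/mol in electronic energy between the reactant and the product, each at its lowest located minimum at PBE0-D3(BJ)/def2-TZVP//B3LYP-D3(BJ)/def2-SVP in the gas phase. Going from B3LYP-D3(BJ)/def2-SVP to PBE0-D3(BJ)/def2-TZVP//B3LYP-D3(BJ)/def2-SVP, in electronic energy in the gas phase, raises the barrier, counted from the reactant at its lowest located minimum, by 5.7 kcal/mol.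
B: What of the last functional, back on the smaller basis set?
A: The saddle point comes out with an 18.5 kcal/mol barrier in electronic energy above the reactant at its lowest located minimum at ωB97X-D/def2-SVP//B3LYP-D3(BJ)/def2-SVP in the gas phase. The full step carries a reaction energy of -17.0 kcal/mol in electronic energy between the reactant and the product, each at its lowest located minimum at ωB97X-D/def2-SVP//B3LYP-D3(BJ)/def2-SVP in the gas phase. Going from B3LYP-D3(BJ)/def2-SVP to ωB97X-D/def2-SVP//B3LYP-D3(BJ)/def2-SVP, in electronic energy in the gas phase, raises the barrier, counted from the reactant at its lowest located minimum, by 8.0 kcal/mol.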